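Student: The same molecule has two ways of falling apart here; what separates them, and how high is each barrier?

Both channels begin from one reactant, `CC(C)(O)OC(C)(O)O`. In it an oxygen bridges two carbons: one bears two methyl groups and a hydroxyl group, the other bears one methyl group and two hydroxyl groups. What differs is which bonds around that bridge change.

Take channel 1, with its labels: `C[C:5](O)([OH:7])[O:6][C:3](C)(C)O>>C[C:5](O)=[O:6].C[C:3](C)(O)[OH:7]`. The bridge is C3-O6-C5, and O7 is a hydroxyl oxygen on C5. Between reactant and product C3-O6 breaks, O7-C5 breaks, and C3-O7 forms, while C5-O6 rises to a double bond. The hydroxyl group changes carbons, and the products are `CC(=O)O` and `CC(C)(O)O`. The reacting atoms form a ring of four atoms at the saddle point.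

Channel 2 carries labels of its own: `C[C:5](O)([OH:7])[O:6][C:3](C)(O)[CH3:9]>>C[C:5](O)=[O:7].C[C:3](O)=[O:6].[CH4:9]`. Here the hydroxyl hydrogen H7 on O7 and the methyl carbon C9 on C3 take part. O7-H7 breaks, C5-O6 breaks, C3-C9 breaks, and C9-H7 forms. C5-O7 rises to a double bond, and C3-O6 rises to a double bond as well. The products are two molecules of `CC(=O)O` and one of `C`. The ring of reacting atoms at the saddle point has six atoms.

Three questions are open. How far has each bond changed at each saddle point? How evenly is the change shared among the bonds? How high are the two barriers?

A word on the measure: the bond orders are of Wiberg's kind, in the IAO basis, at B3LYP-D3(BJ)/def2-SVP on the data set's geometries. In the four-membered ring, C3-O6 stands at 89% of its change in bond order at the transition state of channel 1, whereas C3-O7 stands at 11% of its change in bond order and O7-C5 stands at 16% of its change in bond order. Set against each of the other two bonds that form or break, C3-O6 is further along than C3-O7 at the transition state of channel 1, and C3-O6 is further along than O7-C5 at the transition state of channel 1. As a summary of that ring, on average the three forming and breaking bonds stand at 39% of their change in bond order at the transition state of channel 1, and the transition state of channel 1 is early.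

Now the six-membered ring. Of the bonds to hydrogen, C9-H7 stands at 37% of its change in bond order at the transition state of channel 2, and O7-H7 stands at 45% of its change in bond order. Of the bonds between heavy atoms, C5-O6 stands at 49% of its change in bond order, and C3-C9 stands at 58% of its change in bond order. For this ring as a whole, on average the four forming and breaking bonds stand at 47% of their change in bond order, and the transition state of channel 2 is central.

How evenly is the change shared? Side by side, the synchronicity at the transition state of channel 2, 0.91, is larger than that at the transition state of channel 1, 0.35.

Before any energy, the convention: the level is B3LYP-D3/TZVP in the gas phase and the energies are given in electronic energy, unless something else is named; a barrier is counted from the reactant as the data set optimised it on its own. The energies are the RGD1 data set's own, at B3LYP-D3/TZVP; the set assigned each saddle point to its reaction with a trained classifier and reports no path followed from any of them at a DFT level; bond orders and charges are ours, at B3LYP-D3(BJ)/def2-SVP on the data set's geometries.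

What do the two product sides come to? The calculation finds that the reaction energy in electronic energy at B3LYP-D3/TZVP in the gas phase (between the molecules of the two sides, each as the data set optimised it on its own) on channel 1, 3.8 kcal/mol, is higher than that on channel 2, -1.2 kcal/mol.

And the barriers, which you asked about: from channel 1 to channel 2 the barrier in electronic energy at B3LYP-D3/TZVP in the gas phase (above the reactant as the data set optimised it on its own) goes up by 3.7 kcal/mol, from 57.0 kcal/mol to 60.7 kcal/mol. As the verdict, channel 1 has the lower barrier of the two channels told here.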